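The reactant `O[C:6]1=[N:2]C[CH:9]=[N:8]N1` is a six-membered ring that holds three nitrogen atoms and two carbon-nitrogen double bonds. C6 bears a hydroxyl group and is joined to the ring nitrogen that carries a hydrogen atom; its double bond runs to N2. C9 bears only a hydrogen atom and is joined to the ring methylene group; its double bond runs to N8. The methylene group links N2 to C9, and the hydrogen-bearing nitrogen links N8 to C6. In the product `O[C@:6]12N[N:8]1[C@H:9]1C[N:2]21` two bonds have been added across the ring. C6-N8 forms and C9-N2 forms. C6-N2 drops to a single bond, and C9-N8 drops to a single bond as well. The reacting atoms make up a ring of four atoms at the transition state.

From the structures alone a forecaster reasoned as follows. The forecaster judged the small cage of the product to be very costly in energy, so it expected the transition state to be late. The forecaster argued that a thermal addition of two double bonds across each other has no orbital route on which both bonds form in step, so the two bond formations should be staggered. The forecaster thought that the two heteroatom neighbours of C6 damp its electrophilic character, and it thought that they enrich N2. To the forecaster C9 was the more electrophilic carbon, and N8 was thought to be the weaker nucleophile. Attack of N2 on C9 was therefore expected to come first, with N8 expected to collapse onto C6 afterwards. The forecaster pictured a single transition state, but a path that would run in two recognisable stages. For the barrier the forecaster expected a value above those of ordinary pericyclic reactions, since both double bonds would be given up and the product should be costly.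

The path can now be followed from the reactant end. A convention is needed for its energies: unless something else is named, an energy here is an electronic energy at B3LYP-D3(BJ)/def2-SVP in the gas phase, and a barrier is counted from the minimum at the reactant end of the path. A second one covers the bonds: the bond orders are of Wiberg's kind, in the IAO basis. What to look at on the way up is the pair of new contacts across the ring: 27% into the stretch of the path in which the bonds change, the electronic energy at B3LYP-D3(BJ)/def2-SVP in the gas phase stands at 78.2 kcal/mol above the minimum at the reactant end of the path; C6-N8 is 2.11 Å long (bond order 0.06), C9-N2 is 1.76 Å long (0.31). On the question of sequence, the blind forecast that C9-N2 would change before C6-N8 along the path holds: along the path C9-N2 changes before C6-N8. The forecast that the path would run in two stages does not hold: along the path the bonds change in one stage.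

The next thing to locate is the top of the profile. In the calculation the transition state lies at 60% of the stretch of the path in which the bonds change. As for its placement, the blind forecast that the transition state would be late does not hold: judged by how far the bond changes have come, the transition state is central. The climb to this point amounts to a barrier in electronic energy above the minimum at the reactant end of the path at B3LYP-D3(BJ)/def2-SVP in the gas phase that comes to 104.9 kcal/mol. A single-point energy on the same geometries yields a barrier in electronic energy above the minimum at the reactant end of the path at ωB97M-V/def2-TZVP//B3LYP-D3(BJ)/def2-SVP in the gas phase that comes to 96.3 kcal/mol. Concerning the height, the blind forecast of 65.0 kcal/mol for the barrier in electronic energy above the minimum at the reactant end of the path at B3LYP-D3(BJ)/def2-SVP in the gas phase lies 39.9 kcal/mol under the calculated value.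

Beyond the top, the same two contacts remain the ones to watch on the way to the cage: 74% into the stretch of the path in which the bonds change, the electronic energy at B3LYP-D3(BJ)/def2-SVP in the gas phase stands at 102.1 kcal/mol above the minimum at the reactant end of the path; C6-N8 is 1.80 Å long (bond order 0.57), C9-N2 is 1.51 Å long (0.86).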